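`[N-:7]=[N+:8]=[O:1].COC(OC)/[CH:6]=[CH:2]\C>>COC(OC)[C@H:6]1[N:7]=[N:8][O:1][C@H:2]1C`

`[N-:7]=[N+:8]=[O:1].C/[CH:2]=[CH:6]\CC#N>>C[C@H:2]1[O:1][N:8]=[N:7][C@H:6]1CC#N`

Each of the two reactions drawn here, read from left to right, is a 1,3-dipolar cycloaddition of nitrous oxide to an alkene.

What stays the same in both reactions is nitrous oxide and the core of the alkene. Nitrous oxide is a chain of three atoms, with O1 at one end, N8 in the middle and N7 at the other end; as drawn, N8 carries a positive charge and N7 a negative one. The alkene has a double bond between C2 and C6, and C2 carries a methyl group and a hydrogen. The two ends of the chain add across that double bond: O1 bonds to C2 and N7 bonds to C6, so O1-C2 and N7-C6 are the two new bonds. C2-C6 drops to a single bond, and O1-N8 drops to a single bond as well. No bond breaks outright.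

One group differs, and it sits on C6, an atom that gains a bond. In the dimethoxymethyl member, C6 carries a carbon with two methoxy groups and a hydrogen. In the cyanomethyl member, C6 carries a methylene group, and that methylene bears a cyano group.

Each product is a neutral five-membered ring of C6, N7, N8, O1 and C2, with N7 and N8 joined by a double bond. The methyl group stays on C2, and the varied group stays on C6.

The numbers compared are electronic energies at B3LYP-D3(BJ)/def2-SVP; gaps of 1.0 kcal/mol or less are left uncalled; no structure is optimised anew in the solvent model: the geometries are the gas-phase ones; either member's barrier starts from the separated molecules.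

For the dimethoxymethyl member the barrier in the gas phase is 21.6 kcal/mol, for the cyanomethyl member it is 22.3 kcal/mol; the gap, 0.7 kcal/mol, is too close to call.

In a conductor-like polarizable continuum model of acetonitrile the calculation gives 21.8 kcal/mol for the dimethoxymethyl member and 22.9 kcal/mol for the cyanomethyl member: the two lie 1.1 kcal/mol apart, and the dimethoxymethyl member has the lower barrier.

With the change of medium the dimethoxymethyl member's barrier moves by +0.2 kcal/mol and the cyanomethyl member's by +0.6 kcal/mol; the gap, the cyanomethyl member's barrier less the dimethoxymethyl member's, goes from +0.7 kcal/mol to +1.1 kcal/mol: a move of 0.4 kcal/mol.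

Among 214 counted pairs that 201 reactions of the class form, a single barrier moves by a median of 0.4 kcal/mol, the gap of a pair by a median of 0.5 kcal/mol, signs left aside; eight of ten gaps stay within 1.0 kcal/mol; where the gap is called in the gas phase, in 120 pairs, the order holds in the conductor-like model of acetonitrile in 108, turns in none and is too close to call in 12; this pair is one of those counted.

Where a further pair of the class comes in, the gap in the gas phase stands for the gap in the conductor-like model of acetonitrile, give or take 1.0 kcal/mol in eight cases of ten; a barrier by itself moves by 0.4 kcal/mol in the median, no further than a gap (0.5 kcal/mol); the 1.0 kcal/mol comes from the spread of the gaps' moves and says nothing of the error of the continuum model.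

With 0.4 kcal/mol, the move of this pair's gap lies within the allowance of 1.0 kcal/mol; and an order that cannot be called in the gas phase is called in the conductor-like model of acetonitrile: the lower barrier is the dimethoxymethyl member's.

How often such an estimate holds was counted on some computed cases of the class; for further cases it may hold less often.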